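Notes to self, the step as drawn: `C[N:7]=[C:1]=[N:9]c1cccc(F)c1.[O:8]=[CH:5][OH:3]>>C/[N:7]=[C:1](/[NH:9]c1cccc(F)c1)[O:8][CH:5]=[O:3]`. Partner A is `C[N:7]=[C:1]=[N:9]c1cccc(F)c1`, which bears C1, N7 and N9, and partner B is `[O:8]=[CH:5][OH:3]`, which bears O3, C5, O8 and H3. In partner A, C1 carries a double bond to each of its two nitrogens and bears no further group. N7 bears a methyl group, and N9 bears a phenyl ring with a fluorine meta to N9. In partner B, C5 carries one hydrogen, a double bond to O8 and a single bond to O3, and O3 holds H3.

Now the bookkeeping, comparing the two sides. N9-H3 forms, C1-O8 forms, and O3-H3 breaks. O8-C5 drops to a single bond, C5-O3 rises to a double bond, and N9-C1 drops to a single bond. Worth remembering: the oxygen that ends up on C1 is the one drawn double in partner B, while the oxygen that loses H3 becomes the new carbonyl oxygen. The step drawn here, read from left to right, is an addition of a carboxylic acid to a carbodiimide over a ring of six, giving the O-acylisourea.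

What is open? How far has each of the three bonds come at the saddle point, and in what sequence do they change? Which partner gives up charge? How high is the climb, and where does the step end?

Geometry comes next. The optimised saddle point has 1.19 Å for N9-H3 and 2.08 Å for C1-O8 and 1.31 Å for O3-H3 at the transition state. For scale, the path opens with an O3-H3 distance of 1.00 Å at the reactant end of the path and closes with an N9-H3 distance of 1.02 Å at the product end of the path and a C1-O8 distance of 1.42 Å.

Distances alone leave the progress open, so bond orders are needed. By bond order is meant the Wiberg bond order in the IAO basis, by charge the IAO charge, at B3LYP-D3(BJ)/def2-SVP. For the two new bonds, the bond order of C1-O8 at the transition state, 0.24, is smaller than that of N9-H3, 0.52. Scaled to each bond's own change, N9-H3 stands at 57% of its change in bond order at the transition state, and O3-H3 stands at 57% of its change in bond order. The remaining bond reads differently: C1-O8 stands at 26% of its change in bond order. On the sequence, along the path C1-O8 lags behind O3-H3, and along the path O3-H3 and N9-H3 change together. On average the three forming and breaking bonds stand at 47% of their change in bond order at the transition state, and the transition state is central. Along the path the bonds change in one stage.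

Which way has charge moved by this point? Partner A has given up 0.19 e of charge at the transition state, and partner B has taken up 0.19 e of charge at the transition state. The central carbon of partner A appears as C1 with a charge of 0.36 e at the reactant end of the path, and then as C1 with a charge of 0.41 e at the transition state.

Now the height of the step. Energies are given in electronic energy with zero-point energy at ωB97M-V/def2-TZVP//B3LYP-D3(BJ)/def2-SVP in the gas phase and a barrier is counted from the complex of the two partners, unless something else is named. The calculation puts the step at a barrier of 14.8 kcal/mol in electronic energy with zero-point energy above the complex of the two partners at ωB97M-V/def2-TZVP//B3LYP-D3(BJ)/def2-SVP in the gas phase. And the surrounding medium? Going from the gas phase to the SMD (solvation model based on density) continuum model of acetonitrile at B3LYP-D3(BJ)/def2-SVP, in electronic energy, moves the barrier, counted from the complex of the two partners, by 0.2 kcal/mol: the two values count as about the same. Last item on my list, the far side of the saddle point: the step ends with a -3.9 kcal/mol reaction energy in electronic energy with zero-point energy between the minima at the two ends of the path at ωB97M-V/def2-TZVP//B3LYP-D3(BJ)/def2-SVP in the gas phase.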